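Read from the drawing, the step `N#Cc1cccc(-[c:2]2[n:8][n:9][cH:5][n:1][n:4]2)c1.CO[C:6]#[CH:11]>>CO[C:6]1=[CH:11][C@H:5]2[N:9]=[N:8][C@:2]1(c1cccc(C#N)c1)[N:4]=[N:1]2` has a cyanophenyl group on C2 and a hydrogen on C5 in the tetrazine, and a methoxy group on C6 and a hydrogen on C11 in the alkyne. As drawn, from left to right, this step is a Diels-Alder reaction of an azine with an alkyne. The tetrazine is a six-membered ring of two carbons and four nitrogens, and its aryl substituent is a benzene ring whose cyano group stands meta to the point of attachment. Around the ring the atoms run C2, N8, N9, C5, N1, N4, so C2 and C5 stand opposite each other, each flanked by two nitrogens. The alkyne is terminal, with the oxygen of the methoxy group bonded directly to C6. The product side holds a single bicyclic molecule that contains every atom of both reactants. Two bonds are new there: C2-C6 and C5-C11. Nothing is broken as drawn. C2-N4, C2-N8, N1-C5 and N9-C5 each drop to a single bond, while N4-N1 and N8-N9 each rise to a double bond, and the triple bond C6-C11 becomes a double bond. In the product, C2 is bonded to the aryl carbon, C6, N4 and N8, and C5 is bonded to its hydrogen, C11, N1 and N9. These two carbons are bridgeheads, linked through N8 and N9, through N4 and N1, and through C6 and C11. The comparison is of electronic energies in the gas phase; both levels are run on one set of geometries, from B3LYP-D3(BJ)/def2-SVP; by reaction energy is meant the difference between the separate, relaxed molecules of the two sides. From B3LYP/def2-SVP to B3LYP-D3(BJ)/def2-SVP this step's reaction energy goes from -35.7 kcal/mol to -44.5 kcal/mol: the reaction energy shifts by -8.8 kcal/mol. Among the 182 steps counted for this class, the median shift is -8.8 kcal/mol and eight of ten fall between -11.0 kcal/mol and -6.9 kcal/mol; this step, one of those counted, lies inside that span. For a further step of this class, take 8.8 kcal/mol off its reaction energy at B3LYP/def2-SVP to estimate the one at B3LYP-D3(BJ)/def2-SVP, allowing 2.2 kcal/mol (how far that span reaches from its median); what the margin covers is the shift's spread among the counted steps, not the error of either level. On this step -35.7 kcal/mol less 8.8 kcal/mol gives -44.5 kcal/mol, which is the value computed at B3LYP-D3(BJ)/def2-SVP to the tenth; the rule aside, 8.8 kcal/mol separates the value at B3LYP/def2-SVP from the value at B3LYP-D3(BJ)/def2-SVP.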